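`O=[c:3]1[o:6][c:5](-c2ccc(Cl)cc2)[n:7][s:4]1`

The bonds that have to be broken are C5-O6 and S4-C3, and no bond has to be made between atoms that were unbonded, in this reaction: `O=[c:3]1[o:6][c:5](-c2ccc(Cl)cc2)[n:7][s:4]1>>O=[C:3]=[O:6].Clc1ccc([C:5]#[N+:7][S-:4])cc1`. The step drawn here, read from left to right, is a loss of carbon dioxide from a 1,3,4-oxathiazol-2-one to a nitrile sulfide.

What do you have on the left? One neutral molecule, `O=[c:3]1[o:6][c:5](-c2ccc(Cl)cc2)[n:7][s:4]1`, built on a five-membered ring. Walk round that ring with me: C3, O6, C5, N7, S4, and back to C3. C3 is a carbonyl carbon: it carries an exocyclic oxygen by a double bond, and its two ring neighbours are O6 and S4. C5 stands between O6 and N7, is joined to N7 by the ring's double bond, and bears the para-chlorophenyl group. N7 and S4 carry no substituent; they are bonded to each other, and that nitrogen-sulfur bond stays through the step. The benzene ring and its chlorine have no labels, and they are drawn the same on both sides.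

Where does the ring open? At C5-O6 and at S4-C3, and these two cuts divide it into two fragments. What leaves? C3 departs with O6 and the exocyclic oxygen as `O=[C:3]=[O:6]`: C3-O6 rises to a double bond, and C3 bears two oxygens and nothing else. The other fragment is the open chain `[S-:4][N+:7]#[C:5]c1ccc(Cl)cc1`: C5-N7 rises to a triple bond, N7 bears a formal positive charge, the terminal S4 bears a formal negative charge, and C5 keeps the para-chlorophenyl group.

Gas phase, electronic energies, barriers from the reactant at its lowest located minimum; the geometries come from B3LYP-D3(BJ)/def2-SVP. This step's barrier reads 34.4 kcal/mol at B3LYP/def2-SVP and 34.2 kcal/mol at B3LYP-D3(BJ)/def2-SVP, a move by -0.2 kcal/mol. Of its class 170 steps are computed alike: for them that move has a median of -0.2 kcal/mol, and eight of ten lie between -0.4 kcal/mol and -0.1 kcal/mol: this step lies inside that span. Between B3LYP/def2-SVP and B3LYP-D3(BJ)/def2-SVP the class's median move is small, -0.2 kcal/mol: on a next step of this class computed alike it is the allowance that counts: 0.2 kcal/mol around the barrier at B3LYP/def2-SVP with the median added, as in eight of ten or more of these steps. On this step itself 34.4 kcal/mol with the median added gives 34.2 kcal/mol, 0.0 kcal/mol from the 34.2 kcal/mol at B3LYP-D3(BJ)/def2-SVP: within that allowance; with nothing added the two barriers lie 0.2 kcal/mol apart; this step is one of the 170 steps counted. This step's barrier is better taken from ωB97M-V/def2-TZVP, which on the same geometries gives 42.0 kcal/mol.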